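`C[C:7](=[CH:5][CH-:6][N+:3](C(F)F)=[CH2:9])[CH3:4]`

Two methyl groups sit on C7 in the reaction as drawn, `C[C:7](=[CH:5][CH-:6][N+:3](C(F)F)=[CH2:9])[CH3:4]>>C[C:7](/[CH:5]=[CH:6]\[N:3](C(F)F)[CH3:9])=[CH2:4]`, and one of them, C4, carries H4. As drawn, from left to right, this step is a [1,6] shift of hydrogen from a methyl group, cis to the dipole on the far carbon of the vinyl group, to the methylene end of a vinyl azomethine ylide, giving an N-methyl-1-aminodiene. At the opposite end of the chain stands C9, a methylene carbon doubly bonded to N3. N3 bears the formal positive charge and a difluoromethyl group. Its other neighbour, C6, bears one hydrogen and the formal negative charge, and C5, also with one hydrogen, stands between C6 and C7 and carries the drawn double bond to C7. The H4-C4 bond breaks and the H4-C9 bond forms. N3-C9 drops to a single bond, C7-C5 drops to a single bond, C4-C7 rises to a double bond and C5-C6 rises to a double bond. In the product, `[CH2:4]=[C:7](C)/[CH:5]=[CH:6]\[N:3]([CH3:9])C(F)F`, C9 is a methyl carbon on N3, C4 is a methylene end on C7, and the formal charges are gone. Harmonic frequencies, geometries and energies all come from B3LYP-D3(BJ)/def2-SVP, gas phase; both barriers are heights above the reactant at its lowest located minimum; throughout this class one molecule passes through the saddle point. The zero-point energy is the vibrational energy left at absolute zero; the saddle point's share less the starting point's is added to the electronic barrier. This step has an electronic barrier of 4.0 kcal/mol; with zero-point energy it stands at 2.8 kcal/mol: a correction of -1.2 kcal/mol. 127 steps counted for the class: a median correction of -1.6 kcal/mol, four in five between -2.1 kcal/mol and -1.2 kcal/mol; this step's correction lies at the upper end of that range. For a further step of the class: its electronic barrier less 1.6 kcal/mol, margin 0.5 kcal/mol: enough in at least four of five counted steps. Here: 4.0 kcal/mol less 1.6 kcal/mol leaves 2.4 kcal/mol, against 2.8 kcal/mol computed: 0.4 kcal/mol apart, inside the margin.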